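What barrier and what reaction energy does the step `C[c:9]1o[c:1](C)[cH:4][cH:3]1.c1coc([CH:7]=[O:5])n1>>C[C@:9]12O[C@:1](C)([CH:4]=[CH:3]1)[O:5][C@H:7]2c1ncco1` show at each level of theory, when the structures are optimised at a single level and every other level is a single point on them?

Two bonds form, C9-C7 and C1-O5. Nothing breaks as drawn; C7-O5, C9-C3 and C4-C1 each drop to a single bond, and C3-C4 rises to a double bond. C9 and C1 each carry a methyl group, C7 is the aldehyde carbon, and in the product the ring oxygen bridges C9 and C1. As drawn, from left to right, this step is a hetero-Diels-Alder reaction of a diene with a heterodienophile.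

The saddle point and the minima on both sides were optimised at B3LYP-D3(BJ)/def2-SVP. At the saddle point, which is exo, the reacting atoms form a ring of six atoms. Two questions are open. How high is the barrier at the level of the geometry? And in which direction, and by how much, does the barrier shift at each single-point level?

The level is B3LYP-D3(BJ)/def2-SVP in the gas phase, the energies are given in electronic energy and a barrier is counted from the separated molecules, unless something else is named. For the level of the geometry, the calculation gives a 17.8 kcal/mol barrier at B3LYP-D3(BJ)/def2-SVP in the gas phase, in electronic energy, above the separated molecules. The step as a whole comes with a reaction energy of 3.7 kcal/mol at B3LYP-D3(BJ)/def2-SVP in the gas phase, in electronic energy, between the separate, relaxed molecules of the two sides.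

Take next a change of basis set alone, to B3LYP-D3(BJ)/def2-TZVP. This single point returns a 21.9 kcal/mol barrier at B3LYP-D3(BJ)/def2-TZVP//B3LYP-D3(BJ)/def2-SVP in the gas phase, in electronic energy, above the separated molecules. For the two sides of the step, there is a reaction energy of 8.4 kcal/mol at B3LYP-D3(BJ)/def2-TZVP//B3LYP-D3(BJ)/def2-SVP in the gas phase, in electronic energy, between the separate, relaxed molecules of the two sides. Set against the starting level, going from B3LYP-D3(BJ)/def2-SVP to B3LYP-D3(BJ)/def2-TZVP//B3LYP-D3(BJ)/def2-SVP, in electronic energy in the gas phase, raises the barrier, counted from the separated molecules, by 4.1 kcal/mol.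

Now the basis set stays and another functional comes in, which gives the level ωB97X-D/def2-TZVP. Computed this way, the step has a 21.7 kcal/mol barrier at ωB97X-D/def2-TZVP//B3LYP-D3(BJ)/def2-SVP in the gas phase, in electronic energy, above the separated molecules. Its two sides are separated by a reaction energy of 2.5 kcal/mol at ωB97X-D/def2-TZVP//B3LYP-D3(BJ)/def2-SVP in the gas phase, in electronic energy, between the separate, relaxed molecules of the two sides. As for the shift, going from B3LYP-D3(BJ)/def2-SVP to ωB97X-D/def2-TZVP//B3LYP-D3(BJ)/def2-SVP, in electronic energy in the gas phase, raises the barrier, counted from the separated molecules, by 3.9 kcal/mol.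

The remaining single point uses B3LYP/6-31G(d). Here the saddle point stands at a 25.9 kcal/mol barrier at B3LYP/6-31G(d)//B3LYP-D3(BJ)/def2-SVP in the gas phase, in electronic energy, above the separated molecules. The two sides of the step come out with a reaction energy of 11.0 kcal/mol at B3LYP/6-31G(d)//B3LYP-D3(BJ)/def2-SVP in the gas phase, in electronic energy, between the separate, relaxed molecules of the two sides. Finally, going from B3LYP-D3(BJ)/def2-SVP to B3LYP/6-31G(d)//B3LYP-D3(BJ)/def2-SVP, in electronic energy in the gas phase, raises the barrier, counted from the separated molecules, by 8.1 kcal/mol. Outside that comparison, ωB97M-V/def2-TZVP, which benchmarks usually find more accurate, gives this step a barrier of 17.5 kcal/mol and a reaction energy of -3.0 kcal/mol on the same geometries. In electronic energy the step is therefore downhill, not uphill.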